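The two reactants are `C[CH:4]=[O:7]` and `C[NH:3][NH2:8]`. In the first, C4 carries a methyl group and one hydrogen and is doubly bonded to O7. In the second, N3 carries a methyl group and H3, and its neighbour N8 carries H8 and one further hydrogen. The products are `[H]/[N:8]=[N:3]\C` and `C[CH2:4][OH:7]`.

Which bonds have to change? H3 ends on carbon and H8 on oxygen. N3-H3 breaks and N8-H8 breaks, while H3-C4 forms and H8-O7 forms. C4-O7 drops to a single bond, and N3-N8 rises to a double bond.

How are the reacting atoms arranged when both hydrogens pass across? At the saddle point, H3, C4, O7, H8, N8 and N3 form a ring of six atoms. The saddle point and the minima on both sides were optimised at B3LYP-D3(BJ)/def2-SVP in the gas phase, and every other level named below is a single point on those geometries.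

How high is the barrier, and how does the number move when the level changes? A convention comes ahead of the energies: unless something else is named, an energy here is an electronic energy at B3LYP-D3(BJ)/def2-SVP in the gas phase, and a barrier is counted from the separated molecules.

At the geometry's own level the calculation gives a barrier of 30.1 kcal/mol in electronic energy above the separated molecules at B3LYP-D3(BJ)/def2-SVP in the gas phase. For the same functional stripped of its added term, the calculation gives a barrier of 34.4 kcal/mol in electronic energy above the separated molecules at B3LYP/def2-SVP//B3LYP-D3(BJ)/def2-SVP in the gas phase. With the other functional and the other basis set, it gives a barrier of 42.7 kcal/mol in electronic energy above the separated molecules at ωB97M-V/def2-TZVP//B3LYP-D3(BJ)/def2-SVP in the gas phase.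

Where do the products lie relative to the reactants? At the geometry's own level the calculation gives a reaction energy of 10.0 kcal/mol in electronic energy between the separate, relaxed molecules of the two sides at B3LYP-D3(BJ)/def2-SVP in the gas phase. The next level in the same order yields a reaction energy of 10.0 kcal/mol in electronic energy between the separate, relaxed molecules of the two sides at B3LYP/def2-SVP//B3LYP-D3(BJ)/def2-SVP in the gas phase. The third yields a reaction energy of 8.7 kcal/mol in electronic energy between the separate, relaxed molecules of the two sides at ωB97M-V/def2-TZVP//B3LYP-D3(BJ)/def2-SVP in the gas phase.

What remains is the shift of the barrier against the geometry's own level, in the same order of levels. According to the calculation, going from B3LYP-D3(BJ)/def2-SVP to B3LYP/def2-SVP//B3LYP-D3(BJ)/def2-SVP, in electronic energy in the gas phase, raises the barrier, counted from the separated molecules, by 4.4 kcal/mol. For the remaining level the calculation finds that going from B3LYP-D3(BJ)/def2-SVP to ωB97M-V/def2-TZVP//B3LYP-D3(BJ)/def2-SVP, in electronic energy in the gas phase, raises the barrier, counted from the separated molecules, by 12.7 kcal/mol.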